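Both reactions start from the same diene, `Cl/[CH:2]=[CH:8]/[CH:5]=[CH2:7]`, with chlorine on C2 and a bare methylene end at C7. The aldehyde is what differs. One member is `CN(C)C(=O)C[CH:4]=[O:1]`, the dimethylcarbamoyl member, and the other is `Fc1c(F)c(F)c(C[CH:4]=[O:1])c(F)c1F`, the pentafluorophenyl member. In each, the varied group sits on the methylene next to C4, so it stands one atom away from the reacting carbonyl and on no reacting atom itself.

As drawn for the dimethylcarbamoyl member: `Cl/[CH:2]=[CH:8]/[CH:5]=[CH2:7].CN(C)C(=O)C[CH:4]=[O:1]>>CN(C)C(=O)C[C@H:4]1[C@H:2](Cl)[CH:8]=[CH:5][CH2:7][O:1]1`. C2-C4 forms and C7-O1 forms, closing a six-membered ring that contains the oxygen. C4-O1 drops to a single bond, as do C2-C8 and C5-C7, while C8-C5 rises to a double bond. Chlorine stays on C2 and the side chain stays on C4.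

The forecaster reasoned that the perfluorinated ring would pull density out of the carbonyl through the methylene. It expected the ring to gain noncovalent contact with the diene at the transition state. The forecaster judged the amide group a weaker inductive pull, since nitrogen would donate into its carbonyl. The forecaster expected the pentafluorophenyl member to have the lower barrier. The insulating methylene should keep the gap between the two barriers in check.

The setting, unless another is named: electronic energy, ωB97M-V/def2-TZVP//B3LYP-D3(BJ)/def2-SVP, the gas phase, with a barrier measured from the separated molecules. The members are compared by their exo transition states, and the endo ones are left out. The blind forecast that the pentafluorophenyl member would have the lower barrier does not hold: the barrier in electronic energy above the separated molecules at ωB97M-V/def2-TZVP//B3LYP-D3(BJ)/def2-SVP in the gas phase for the pentafluorophenyl member, 26.7 kcal/mol, is higher than that for the dimethylcarbamoyl member, 22.5 kcal/mol. Size of the gap: the blind forecast of 1.5 kcal/mol for the gap by which the pentafluorophenyl member would lie below the other, both barriers taken in electronic energy above the separated molecules at ωB97M-V/def2-TZVP//B3LYP-D3(BJ)/def2-SVP in the gas phase, came out 5.7 kcal/mol too large. Written from one member to the other, the barrier in electronic energy above the separated molecules at ωB97M-V/def2-TZVP//B3LYP-D3(BJ)/def2-SVP in the gas phase of the pentafluorophenyl member lies 4.2 kcal/mol above that of the dimethylcarbamoyl member.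

Now the saddle points. The bond orders are of Wiberg's kind, in the IAO basis and the charges are IAO charges, at B3LYP-D3(BJ)/def2-SVP. The varied group stands one carbon away from C4. The bond to ask about next is C2-C4, and C2-C4 at the transition state of the dimethylcarbamoyl member, 2.07 Å, is shorter than that bond at the transition state of the pentafluorophenyl member, 2.15 Å. Then comes the bond on the oxygen side, where C7-O1 at the transition state of the pentafluorophenyl member, 1.96 Å, is shorter than that bond at the transition state of the dimethylcarbamoyl member, 2.00 Å. Looking at the pentafluorophenyl member alone, C2-C4 and C7-O1 are about equally far along at the transition state of the pentafluorophenyl member. Placed along the path, the transition state is central in both members.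

Where the step ends: the reaction energy in electronic energy between the separate, relaxed molecules of the two sides at ωB97M-V/def2-TZVP//B3LYP-D3(BJ)/def2-SVP in the gas phase for the dimethylcarbamoyl member, -29.0 kcal/mol, and that for the pentafluorophenyl member, -29.6 kcal/mol, are about the same. One more look at the two barriers: the barrier in electronic energy above the separated molecules at B3LYP-D3(BJ)/def2-SVP in the gas phase for the dimethylcarbamoyl member, 15.5 kcal/mol, is lower than that for the pentafluorophenyl member, 19.5 kcal/mol.

Turning to the atoms, the two members are about the same in the charge on C2, the charge on C7 and the charge on C4, all at the transition state. The oxygen of the aldehyde is left, and the charge on O1 at the transition state of the pentafluorophenyl member, -0.41 e, is more positive than that at the transition state of the dimethylcarbamoyl member, -0.45 e.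

Which way does the charge on O1 go with the barrier in this pair?

In this pair the lower barrier in electronic energy above the separated molecules at ωB97M-V/def2-TZVP//B3LYP-D3(BJ)/def2-SVP in the gas phase goes with the more negative charge on O1 at the transition state.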